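`COC(=O)[N:5]=[N+:1]=[N-:2].O=C[CH:8]=[CH2:3]`

The ester group sits on N5 of the azide `COC(=O)[N:5]=[N+:1]=[N-:2]`, and both reactions use this same azide. The partner carries its group on C8, at the inner end of a terminal double bond: a formyl group in `O=C[CH:8]=[CH2:3]` and a cyanomethyl group in `N#CC[CH:8]=[CH2:3]`. C3 is a methylene end in both. That is the one change. It stands directly on an atom that receives a new bond. The carbonyl carbon of the formyl group is joined to C8 itself, while in the cyanomethyl group a methylene stands between C8 and the cyano group.

The reaction as drawn for the formyl member is `COC(=O)[N:5]=[N+:1]=[N-:2].O=C[CH:8]=[CH2:3]>>COC(=O)[N:5]1[N:1]=[N:2][C@@H:8](C=O)[CH2:3]1`. N5-C3 forms and N2-C8 forms, and the product is a ring of five atoms holding N5, N1, N2, C8 and C3.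

What should the change do? The forecaster reasoned that the ester group would pull electron density out of the azide. It reasoned that the methylene would insulate the cyano group and leave it an inductive effect alone. The forecaster expected the conjugated aldehyde to lower the empty orbital of the alkene strongly and to concentrate its coefficient on C3. That carbon should meet N5, which was thought to carry the larger coefficient in the occupied orbital of the azide. The forecaster judged that this orbital gain should outweigh the loss of some conjugation on distortion. It expected the formyl member to have the lower barrier and guessed a size for the gap.

The setting, unless another is named: electronic energy, ωB97M-V/def2-TZVP//B3LYP-D3(BJ)/def2-SVP, the gas phase; a barrier is measured from the separated molecules. On the two barriers, the blind forecast that the formyl member would have the lower barrier holds: the barrier in electronic energy above the separated molecules at ωB97M-V/def2-TZVP//B3LYP-D3(BJ)/def2-SVP in the gas phase for the formyl member, 18.6 kcal/mol, is lower than that for the cyanomethyl member, 20.3 kcal/mol. The blind forecast of 2.5 kcal/mol for the gap by which the formyl member would lie below the other, both barriers taken in electronic energy above the separated molecules at ωB97M-V/def2-TZVP//B3LYP-D3(BJ)/def2-SVP in the gas phase, came out 0.8 kcal/mol too large, which counts as a hit. In the calculation, going from the formyl group on C8 to the cyanomethyl group, the barrier in electronic energy above the separated molecules at ωB97M-V/def2-TZVP//B3LYP-D3(BJ)/def2-SVP in the gas phase of the cyanomethyl member lies 1.7 kcal/mol above that of the formyl member.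

What happens at the atom that carries the group? The bond to ask about is N2-C8. N2-C8 at the transition state of the formyl member, 2.30 Å, is longer than that bond at the transition state of the cyanomethyl member, 2.17 Å. Bond orders are Wiberg bond orders in the IAO basis, at B3LYP-D3(BJ)/def2-SVP. How far has N2-C8 come at the saddle point? The share of its change in bond order that N2-C8 has made at the transition state of the formyl member, 29%, is smaller than that at the transition state of the cyanomethyl member, 35%.

The other new bond is N5-C3, at the methylene end of the double bond. N5-C3 at the transition state of the formyl member, 2.04 Å, is shorter than that bond at the transition state of the cyanomethyl member, 2.13 Å. As for its progress, the share of its change in bond order that N5-C3 has made at the transition state of the formyl member, 39%, and that at the transition state of the cyanomethyl member, 34%, are about the same.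

How do the two new bonds stand to each other inside one structure? Within each member the two distances can be set side by side: N2-C8 at the transition state of the formyl member, 2.30 Å, is longer than N5-C3, 2.04 Å, and N5-C3 at the transition state of the cyanomethyl member, 2.13 Å, is shorter than N2-C8, 2.17 Å. On the position along the path, the transition state is early in both members.

Where does the step end? Both paths end in the ring of five atoms, and the reaction energy in electronic energy between the separate, relaxed molecules of the two sides at ωB97M-V/def2-TZVP//B3LYP-D3(BJ)/def2-SVP in the gas phase for the formyl member, -27.6 kcal/mol, is higher than that for the cyanomethyl member, -31.0 kcal/mol. A second pair of barriers stands beside the first: the barrier in electronic energy above the separated molecules at B3LYP-D3(BJ)/def2-SVP in the gas phase for the formyl member, 11.2 kcal/mol, is lower than that for the cyanomethyl member, 13.0 kcal/mol.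

Does the N2-C8 distance at the transition state go along with the barrier here?

In this pair the lower barrier in electronic energy above the separated molecules at ωB97M-V/def2-TZVP//B3LYP-D3(BJ)/def2-SVP in the gas phase goes with the longer N2-C8 distance at the transition state.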